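Look at `C[C@H:2]1[CH:4]=[C:8](Cl)[CH2:6][S:9]1(=O)=O>>C/[CH:2]=[CH:4]\[C:8](Cl)=[CH2:6].O=[S:9]=O` and start with the bonds that have to be made and broken: C2-S9 and C6-S9 break, C2-C4 rises to a double bond, C8-C6 rises to a double bond, and C4-C8 drops to a single bond. Does any pair of unbonded atoms end up bonded? No: every carbon-carbon link in the diene is already there in the reactant, and what changes between those carbons is the bond order.

Now walk round the ring of `C[C@H:2]1[CH:4]=[C:8](Cl)[CH2:6][S:9]1(=O)=O`, and you will count five atoms. C2 bears the methyl group and one hydrogen, and it is a stereocentre as drawn. C4 bears one hydrogen and shares the ring double bond with C8. C8 bears the chlorine. C6 is a ring methylene, and S9 carries two oxygens.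

What do you get at the far side? You get two molecules from one. S9 leaves with both its oxygens as sulfur dioxide, and the four ring carbons open into a chain. C6 is now the methylene end of the diene, C8 is the chlorine-bearing carbon next to it, and C2 is an alkene carbon, so its stereocentre is gone. As drawn, the methyl group and C8 stand cis across the C2-C4 double bond.

Keep the electrons in view as well. In arrow bookkeeping, three electron pairs shift around the ring: one from each carbon-sulfur bond and one from the ring double bond.

So how high is the barrier to this loss of sulfur dioxide?

Each number in a solvent rests on single points at the gas-phase geometries, in electronic energy at B3LYP-D3(BJ)/def2-SVP, and is set against the gas phase; the barrier is counted from the minimum at the reactant end of the path; up to 0.5 kcal/mol counts as about the same.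

For the step as drawn, the calculation gives a barrier of 22.9 kcal/mol in the gas phase.

Acetonitrile raises the barrier by 0.8 kcal/mol in the conductor-like model and raises it by 0.6 kcal/mol in SMD.

Toluene raises the barrier by 0.6 kcal/mol in the conductor-like model and raises it by 0.4 kcal/mol in SMD: the second counts as about the same as in the gas phase.

Between the two solvents in the conductor-like model the barrier differs by 0.2 kcal/mol, which counts as about the same.

The chlorine stays on C8 and the methyl group stays on C2 from one end of the step to the other.

The charges are IAO charges.

The labelled atoms, as drawn, are the ring carbons C2, C4, C8 and C6 and the sulfur S9; at them C2-S9 and C6-S9 break, C2-C4 and C8-C6 rise to double bonds, and C4-C8 drops to a single bond.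

Signs aside, the labelled atoms bear 0.63 e less charge at the transition state than at the reactant end of the path.

Take 100 steps computed alike whose labelled atoms bear over 0.10 e less charge, signs aside, at the transition state: acetonitrile in the conductor-like model lowers the barrier in 31 of them, leaves it about the same in 36 and raises it in 33; this step is among the 33 with the higher barrier; in SMD acetonitrile raises this step's barrier. This step's gas-phase barrier is better taken from ωB97M-V/def2-TZVP, which on the same geometries gives 37.7 kcal/mol.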